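The question is how high the barrier is, and what the transition state looks like, for the step `COC(=O)[N:3]=[N+:2]=[N-:5].C[C:1]#[C:8]c1ccccn1>>COC(=O)[n:3]1[n:2][n:5][c:1](C)[c:8]1-c1ccccn1`.

At first sight of the structures the forecaster reasoned that the ester group on N3 would withdraw electron density from the azide and lower its frontier orbitals. It reasoned that the pyridyl ring on C8 would also withdraw and conjugate, and that the methyl group on C1 would be a weak donor. The forecaster expected the filled pi orbital of the alkyne to interact mainly with the empty orbital of the azide. It judged that N5 would carry the largest share of that empty orbital, and it mistook C1 for the more nucleophilic carbon, although a withdrawing ring on C8 makes C1 the electrophilic one. The forecaster concluded that N5-C1 should be shorter than N3-C8 at the transition state, and that both should stay long. The forecaster reasoned that an alkyne should be a poor dipolarophile, and that bending the linear azide and alkyne should cost energy before bonding pays it back. It expected an azide with this ester group to react more readily than an alkyl azide would. The forecaster also expected conjugation with the pyridyl ring to help, and it judged that the barrier should fall somewhat below that of an unactivated pair. The forecaster inferred that a strongly exothermic closure to the triazole should place the transition state early, with the forming bonds still distant from their final lengths.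

The step drawn here, read from left to right, is a 1,3-dipolar cycloaddition of an azide to an alkyne.

Partner A is `COC(=O)[N:3]=[N+:2]=[N-:5]`, which bears N2, N3 and N5, and partner B is `C[C:1]#[C:8]c1ccccn1`, which bears C1 and C8. Read off the drawing, the azide is a chain of three nitrogens, N3, N2 and N5, with the ester group on N3 and with N5 at the free end. The alkyne joins C1 and C8 by a triple bond; C1 carries the methyl group and C8 carries the pyridine ring, attached at the ring carbon next to the ring nitrogen. Two bonds must form, N3-C8 and N5-C1. The product holds one new five-membered ring made of three nitrogens and two carbons, and the pyridine ring stands beside it as a substituent. The path has a single stage.

Begin with the two forming bonds. The optimised saddle point has an N3-C8 distance of 2.27 Å at the transition state, and the forecast of 2.30 Å for N3-C8 is 0.03 Å longer than the calculated value and counts as a hit. For the other new bond the structure shows an N5-C1 distance of 2.08 Å, and the forecast of 2.15 Å for N5-C1 is 0.07 Å longer than the calculated value and counts as a hit. For scale, the finished ring has an N3-C8 distance of 1.37 Å at the product end of the path and an N5-C1 distance of 1.37 Å.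

What do the bonds themselves look like at that point? Bond orders are Wiberg bond orders in the IAO basis, at B3LYP-D3(BJ)/def2-SVP. The calculation finds N3-C8 with a bond order of 0.22 at the transition state and N5-C1 with a bond order of 0.34. Inside the two molecules the same structure has N2-N5 with a bond order of 2.14 and C8-C1 with a bond order of 2.41. N3-C8 has made 19% of its change in bond order, and N5-C1 has made 26% of its change in bond order. On average the two forming bonds stand at 22% of their change in bond order, and the structure has a synchronicity of 0.84 at the transition state. The blind forecast that the transition state would be early holds: the saddle point is early.

What does the step cost, and what does it release? Energies are given in electronic energy at ωB97M-V/def2-TZVP//B3LYP-D3(BJ)/def2-SVP in the gas phase and a barrier is counted from the separated molecules, unless something else is named. Across the whole step the calculation yields a reaction energy that comes to -63.7 kcal/mol in electronic energy between the separate, relaxed molecules of the two sides at ωB97M-V/def2-TZVP//B3LYP-D3(BJ)/def2-SVP in the gas phase.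

Reaching the saddle point means distorting both partners, and the distorted partners then interact. The electronic distortion energy of partner A at B3LYP-D3(BJ)/def2-SVP in the gas phase, 22.2 kcal/mol, is larger than that of partner B, 9.4 kcal/mol. The 22.2 kcal/mol of electronic energy to distort partner A, the 9.4 kcal/mol of electronic energy to distort partner B and the electronic interaction energy of -17.1 kcal/mol between them add up to the barrier of 14.5 kcal/mol in electronic energy above the separated molecules at B3LYP-D3(BJ)/def2-SVP in the gas phase.

The final figure for the climb is a barrier that comes to 21.4 kcal/mol in electronic energy above the separated molecules at ωB97M-V/def2-TZVP//B3LYP-D3(BJ)/def2-SVP in the gas phase. The blind forecast of 22.0 kcal/mol for the barrier in electronic energy above the separated molecules at ωB97M-V/def2-TZVP//B3LYP-D3(BJ)/def2-SVP in the gas phase lies 0.6 kcal/mol over the calculated value and counts as a hit.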